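The ring of reacting atoms at the saddle point of `C[C:8]([CH:1]=[CH2:7])=[CH2:5].Fc1cccc(C[CH:6]=[O:4])c1>>C[C:8]1=[CH:1][CH2:7][O:4][C@H:6](Cc2cccc(F)c2)[CH2:5]1` has six members, going round as C5, C8, C1, C7, O4 and C6, and the transition state is exo. As drawn, from left to right, this step is a hetero-Diels-Alder reaction of a diene with a heterodienophile.

Reading the structures: in `[CH2:7]=[CH:1][C:8](=[CH2:5])C` the diene runs C5, C8, C1, C7, with a methyl group on C8, and C5 and C7 are its two ends. In `[O:4]=[CH:6]Cc1cccc(F)c1` the aldehyde carbon C6 carries O4 and a methylene group leading to the fluorinated benzene ring. Two bonds form, C5-C6 and C7-O4, so each end of the diene finds one atom of the aldehyde group. C6-O4 drops to a single bond, and so do C5-C8 and C1-C7. C8-C1 rises to a double bond, and that double bond stays in the new ring of `CC1=CCO[C@H](Cc2cccc(F)c2)C1`.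

The saddle point and the minima on both sides were optimised at B3LYP-D3(BJ)/def2-SVP in the gas phase, and every other level here is a single point on those geometries. How high is the saddle point, and what does each level make of the same structures? How much energy does the whole step release at each of them?

For the energies, the setting, unless another is named: electronic energy, B3LYP-D3(BJ)/def2-SVP, the gas phase, with a barrier measured from the separated molecules. The optimised structures themselves give a barrier that comes to 17.7 kcal/mol in electronic energy above the separated molecules at B3LYP-D3(BJ)/def2-SVP in the gas phase. The first single point brings a barrier that comes to 26.2 kcal/mol in electronic energy above the separated molecules at B3LYP/6-31G(d)//B3LYP-D3(BJ)/def2-SVP in the gas phase. The second single point yields a barrier that comes to 21.0 kcal/mol in electronic energy above the separated molecules at ωB97X-D/def2-SVP//B3LYP-D3(BJ)/def2-SVP in the gas phase.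

Now the whole step, from the two starting molecules to the ring. The optimised structures give a reaction energy that comes to -29.6 kcal/mol in electronic energy between the separate, relaxed molecules of the two sides at B3LYP-D3(BJ)/def2-SVP in the gas phase. Next comes the first single point, with a reaction energy that comes to -22.4 kcal/mol in electronic energy between the separate, relaxed molecules of the two sides at B3LYP/6-31G(d)//B3LYP-D3(BJ)/def2-SVP in the gas phase. The second one gives a reaction energy that comes to -35.2 kcal/mol in electronic energy between the separate, relaxed molecules of the two sides at ωB97X-D/def2-SVP//B3LYP-D3(BJ)/def2-SVP in the gas phase.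

Back to the barrier: how far does each single point stand from the level of the geometry? Taking the first of them, from B3LYP-D3(BJ)/def2-SVP to B3LYP/6-31G(d)//B3LYP-D3(BJ)/def2-SVP the barrier, counted from the separated molecules, rises by 8.5 kcal/mol; both barriers are in electronic energy in the gas phase. For the second, from B3LYP-D3(BJ)/def2-SVP to ωB97X-D/def2-SVP//B3LYP-D3(BJ)/def2-SVP the barrier, counted from the separated molecules, rises by 3.3 kcal/mol; both barriers are in electronic energy in the gas phase.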